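Which groups sit on or next to the reacting atoms in `[CH:3]#[N+:5][NH-:2].CC(=O)O[CH:7]=[CH2:6]>>CC(=O)O[C@@H:7]1[NH:2][N:5]=[CH:3][CH2:6]1`? In `[CH:3]#[N+:5][NH-:2]`, C3 carries one hydrogen and a triple bond to N5. N5 carries the formal positive charge and is bonded to N2, which carries the formal negative charge and one hydrogen. No other group stands on these three atoms. In `CC(=O)O[CH:7]=[CH2:6]`, C6 is a methylene end, doubly bonded to C7. C7 carries one hydrogen and the oxygen of an acetoxy group, and the carbonyl carbon of that group bears a methyl group.

What kind of step joins these two molecules?

The step drawn here, read from left to right, is a 1,3-dipolar cycloaddition of a nitrile imine to an alkene.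

Which atoms become bonded? Two bonds form. C3-C6 forms between the carbon end of the nitrile imine and the methylene end of the alkene. N2-C7 forms between the nitrogen end of the nitrile imine and the alkene carbon that holds the acetoxy group. At the saddle point the reacting atoms form a ring of five atoms.

Which bonds already present change as drawn? C3-N5 drops to a double bond, and C6-C7 drops to a single bond. N2 and N5 are joined by a single bond on both sides of the drawing, and the formal charges on these two atoms are gone on the right-hand side. The acetoxy group stays on C7, with its own bonds as drawn on the left.

What is new in the product? `CC(=O)O[C@@H:7]1[NH:2][N:5]=[CH:3][CH2:6]1` is a neutral molecule with a five-membered ring. C7 now bears the acetoxy group and one hydrogen, and it is a stereocentre as drawn. C6 bears two hydrogens, N2 bears one, and C3 bears one.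

Barriers from the separated molecules, in electronic energy, in the gas phase, on geometries optimised at B3LYP-D3(BJ)/def2-SVP. 9.5 kcal/mol at B3LYP/def2-SVP, 4.2 kcal/mol at B3LYP-D3(BJ)/def2-SVP: this step's barrier moves by -5.3 kcal/mol between the two. Among the 173 steps of its class computed alike the median move is -6.6 kcal/mol; between -7.9 kcal/mol and -5.7 kcal/mol lie eight of ten: this step lies over the upper end of that span. In eight of ten or more of these steps the class's median, added to the barrier at B3LYP/def2-SVP, gave the barrier at B3LYP-D3(BJ)/def2-SVP to within 1.3 kcal/mol: on a next step of the class computed alike allow for that much. For this step the sum is 2.9 kcal/mol and the barrier at B3LYP-D3(BJ)/def2-SVP 4.2 kcal/mol: 1.3 kcal/mol apart, within the allowance.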